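`CC/[CH:3]=[N+:8](/C)[O-:4].C[C:5]#[C:1]CC#N`

Five atoms make the ring in which the bonds change: C3, N8 and O4 of the nitrone `CC/[CH:3]=[N+:8](/C)[O-:4]`, and C5 and C1 of the alkyne `C[C:5]#[C:1]CC#N`. Drawn whole, the cyanomethyl member runs as `CC/[CH:3]=[N+:8](/C)[O-:4].C[C:5]#[C:1]CC#N>>CC[C@H:3]1[N:8](C)[O:4][C:5](C)=[C:1]1CC#N`. Reading the drawing at the bench, I see C3 carrying an ethyl group and a hydrogen, N8 carrying a methyl group and the positive charge, and O4 carrying the negative charge. C3-C1 forms at one end of the alkyne and O4-C5 forms at the other. C3-N8 drops to a single bond, C1-C5 ends as the double bond of the new ring, and N8 ends up neutral.

Now the one change. The second member uses the alkyne `C[C:5]#[C:1]C(F)F`, and the nitrone stays as it was. The methyl group on C5 stays too. The cyanomethyl group on C1 gives way to a difluoromethyl group, and in each case a single carbon joins the group to the alkyne. The varied group sits right on a reacting atom, one that takes on a new bond to C3.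

That leaves some open questions for anyone planning this ring closure. What does the swap do to the barrier? What happens to the charge on C1, and at C5, the other end of the triple bond? Where does each reaction end?

Here the level is ωB97M-V/def2-TZVP//B3LYP-D3(BJ)/def2-SVP in the gas phase, energies are told in electronic energy and a barrier is measured from the complex of the two partners, save where something else is named. On that footing, going from the cyanomethyl member to the difluoromethyl member lowers the barrier in electronic energy above the complex of the two partners at ωB97M-V/def2-TZVP//B3LYP-D3(BJ)/def2-SVP in the gas phase by 3.8 kcal/mol, from 21.2 kcal/mol to 17.4 kcal/mol.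

Next, the two transition states. By bond order is meant the Wiberg bond order in the IAO basis, by charge the IAO charge, at B3LYP-D3(BJ)/def2-SVP. For their position on the path, the transition state is early in both members.

The group stands on C1. The next atom to ask about is C1 itself. There, the charge on C1 at the transition state of the cyanomethyl member, -0.14 e, is more positive than that at the transition state of the difluoromethyl member, -0.18 e. Across the triple bond, at the atom that takes on O4, the charge on C5 at the transition state of the difluoromethyl member, 0.06 e, is more positive than that at the transition state of the cyanomethyl member, 0.03 e.

Then come the two new bonds and the nitrone's end of the ring. The two members are about the same in the mean share of their change in bond order that the two forming bonds have made, the charge on C3, the charge on O4 and the synchronicity, all at the transition state.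

The ring stands closed in `CC[C@@H]1C(CC#N)=C(C)ON1C` and in `CC[C@@H]1C(C(F)F)=C(C)ON1C`. Where do these two products lie? The reaction energy in electronic energy between the minima at the two ends of the path at ωB97M-V/def2-TZVP//B3LYP-D3(BJ)/def2-SVP in the gas phase for the cyanomethyl member, -43.9 kcal/mol, is higher than that for the difluoromethyl member, -46.8 kcal/mol.

How far does the gap between the two barriers hang on the method? The cyanomethyl member has a 19.3 kcal/mol barrier in electronic energy above the complex of the two partners at B3LYP-D3(BJ)/def2-SVP in the gas phase for the cyanomethyl member. The difluoromethyl member has a 16.2 kcal/mol barrier in electronic energy above the complex of the two partners at B3LYP-D3(BJ)/def2-SVP in the gas phase for the difluoromethyl member.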